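Which bonds have to be made and broken in `C[C:6]1=[C:2](c2ccccn2)[N:5](C)[C:7](=[O:1])[C:8]1=O>>C[C:6](/[C:2](c1ccccn1)=[N:5]/C)=[C:8]=O.[C-:7]#[O+:1]`, and between which labelled atoms? As drawn, from left to right, this step is a loss of carbon monoxide from a pyrrole-2,3-dione to an imidoylketene. Two bonds break, N5-C7 and C7-C8. Four other bonds change their order, N5-C2, C7-O1, C8-C6 and C6-C2, and each of these four joins atoms that are already bonded in the reactant.

The reactant holds a five-membered ring of one nitrogen and four carbons. In that ring, N5 carries a methyl group and is bonded to C2 and C7. C7 is a carbonyl carbon, doubly bonded to O1, and forms an amide with N5. C8 is a second carbonyl carbon, a ketone carbon with its own oxygen, and is bonded to C7 and C6. C6 carries a methyl group and stands in a double bond to C2. C2 carries a pyridine ring, joined through the carbon next to the pyridine nitrogen, and is bonded to N5. The two methyl groups and the pyridine ring stay as drawn throughout.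

With N5-C7 and C7-C8 broken, C7 and O1 stand apart as carbon monoxide, and the five-membered ring is open. C7-O1 rises to a triple bond, with a formal negative charge on C7 and a formal positive charge on O1. In the open chain, N5-C2 rises to a double bond, which makes N5 an imine nitrogen bearing its methyl group. C6-C2 drops to a single bond. C8-C6 rises to a double bond, and C8 now bears two double bonds, one to C6 and one to its oxygen: this is the ketene carbon.

Both barriers count from the reactant at its lowest located minimum, at B3LYP-D3(BJ)/def2-SVP in the gas phase, with geometries and harmonic frequencies of that level; in this class one molecule passes through the saddle point. Added here is the change in zero-point energy, the energy that a molecule's vibrations keep even at absolute zero. In electronic energy 52.2 kcal/mol, with zero-point energy 48.5 kcal/mol: this reaction's correction comes to -3.7 kcal/mol. Over 176 counted reactions of the class: a median of -3.5 kcal/mol, -3.7 kcal/mol to -3.2 kcal/mol for four in five. Among these reactions a correction of -3.5 kcal/mol brought the electronic barrier to the one with zero-point energy, within a margin of 0.3 kcal/mol, in at least four cases in five. What the median correction gives here, 48.7 kcal/mol, misses the computed 48.5 kcal/mol by 0.2 kcal/mol: inside the margin.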